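The forecaster could see the two drawn structures, the list of bonds that change, and the method and medium to be used. It could see no energy, no distance and no charge from the calculation. What is drawn is plain enough: partner A is `C[C:4](C)=[N+:7]=[N-:1]`, which bears N1, C4 and N7, and partner B is `C/[CH:9]=[CH:5]/[N+](=O)[O-]`, which bears C5 and C9. In partner A the carbon C4 carries two methyl groups and is joined to N7, which is joined in turn to the end nitrogen N1. In partner B the double bond runs between C9, which has a methyl group, and C5, which has the nitro group. The product `C[C@H:9]1[C@H:5]([N+](=O)[O-])[N:1]=[N:7][C:4]1(C)C` is a five-membered ring with two neighbouring nitrogens. To get there, C4-C9 forms and N1-C5 forms, and the reacting atoms C4, N7, N1, C5 and C9 make up the ring.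

The forecaster reasoned that the two methyl groups on C4 push electron density onto that carbon. It thought of C4 as the attacking end of partner A, and it thought of N1 as the weaker end that should close the ring afterwards. The forecaster argued that the nitro group on C5 drains the double bond, so that C9 should be the carbon open to attack. It expected negative charge to gather on C5, where the nitro group could take care of it. The forecaster concluded that the given pairing of atoms goes with this flow of charge, and that the climb should therefore be low. It expected the carbon-carbon contact to be the closer of the two at the saddle point, with the nitrogen-carbon contact still longer. The methyl groups on C4 and C9 were expected to stretch the carbon-carbon contact slightly. With a good match between the partners, the forecaster expected an early transition state with both new bonds still long.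

Now to the optimised saddle point, beginning with the geometry. For the carbon-carbon contact the calculation finds a C4-C9 distance of 2.18 Å at the transition state. On this length, the forecast of 2.20 Å for C4-C9 is 0.02 Å longer than the calculated value and counts as a hit. The other new contact comes out as an N1-C5 distance of 2.38 Å. The forecast of 2.65 Å for N1-C5 is 0.27 Å longer than the calculated value. For scale, the finished ring has a C4-C9 distance of 1.57 Å at the product end of the path and an N1-C5 distance of 1.49 Å.

Distances tell only part of how far a bond has come, and bond orders tell the rest. A word on definitions: the charges are IAO charges and the bond orders are of Wiberg's kind, in the IAO basis, at B3LYP-D3(BJ)/def2-SVP. In these terms, the bond order of C4-C9 at the transition state, 0.39, is larger than that of N1-C5, 0.22. Set against the finished ring, the two forming bonds have made 31% of their change in bond order on average at the transition state. As to where the saddle point sits on the path, the blind forecast that the transition state would be early holds: the transition state is early.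

The flow of electrons between the two molecules can be followed as well. In the computed structure, partner A has given up 0.23 e of charge at the transition state. The frontier orbitals show a gap of 3.0 eV from the HOMO of partner A to the LUMO of partner B at B3LYP-D3(BJ)/def2-SVP.

What remains is the height of the climb. The convention comes before the number: barriers are counted from the separated molecules; unless something else is named they are given in electronic energy, in the gas phase, at ωB97M-V/def2-TZVP//B3LYP-D3(BJ)/def2-SVP. The ring closure has a reaction energy in electronic energy between the separate, relaxed molecules of the two sides at ωB97M-V/def2-TZVP//B3LYP-D3(BJ)/def2-SVP in the gas phase that comes to -38.7 kcal/mol. To reach the saddle point the two molecules face a 6.0 kcal/mol barrier in electronic energy above the separated molecules at ωB97M-V/def2-TZVP//B3LYP-D3(BJ)/def2-SVP in the gas phase. Regarding that figure, the blind forecast of 9.0 kcal/mol for the barrier in electronic energy above the separated molecules at ωB97M-V/def2-TZVP//B3LYP-D3(BJ)/def2-SVP in the gas phase lies 3.0 kcal/mol over the calculated value.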